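I read the drawing first: `CC(C)[C:4]#[N+:9][O-:2].CC[C:8]#[CH:1]>>CC[c:8]1[o:2][n:9][c:4](C(C)C)[cH:1]1`. An isopropyl group sits on C4, and C4 is triple-bonded to N9. N9 carries the positive charge and O2 the negative one. On the other partner, an ethyl group sits on C8, and C1 carries one hydrogen. C8 and C1 share a triple bond. The ring in the product has five atoms: C4, N9, O2, C8 and C1. So two bonds must form, C4-C1 and O2-C8.

The step drawn here, read from left to right, is a 1,3-dipolar cycloaddition of a nitrile oxide to an alkyne.

I take the barrier up now. The forecaster reasoned that the dipole would bend at nitrogen and the alkyne would begin to bend too. It expected that this distortion would cost energy that early bond formation would not fully repay. It judged that the isopropyl and ethyl groups would lift the barrier slightly above the parent case.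

Then I turn to the overall energy change. The forecaster reasoned that two pi bonds would be traded for two new sigma bonds. It thought the product ring would add considerable stabilization. It concluded that the step should be strongly exothermic.

I need a common footing before any number: unless something else is named, an energy here is an electronic energy at ωB97M-V/def2-TZVP on geometries from B3LYP-D3(BJ)/def2-SVP in the gas phase and a barrier is counted from the separated molecules. I commit to my starting value, a barrier of 14.1 kcal/mol at ωB97M-V/def2-TZVP//B3LYP-D3(BJ)/def2-SVP in the gas phase, in electronic energy, above the separated molecules.

The blind forecast of 14.0 kcal/mol for the barrier in electronic energy above the separated molecules at ωB97M-V/def2-TZVP//B3LYP-D3(BJ)/def2-SVP in the gas phase came out 0.1 kcal/mol too low, which counts as a hit.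

Now I go through the kinds of energy, one at a time. Zero-point energy is the vibrational energy that a molecule keeps even at absolute zero. With that term included, I write down a barrier of 14.6 kcal/mol at ωB97M-V/def2-TZVP//B3LYP-D3(BJ)/def2-SVP in the gas phase, in electronic energy with zero-point energy, above the separated molecules. Enthalpy is my next stop, and I note a barrier of 14.3 kcal/mol at ωB97M-V/def2-TZVP//B3LYP-D3(BJ)/def2-SVP in the gas phase, in enthalpy, above the separated molecules. Free energy comes next, and I record a barrier of 26.4 kcal/mol at ωB97M-V/def2-TZVP//B3LYP-D3(BJ)/def2-SVP in the gas phase, in free energy (harmonic, 1 atm), above the separated molecules. Then the low modes get their own treatment, and I note a barrier of 27.2 kcal/mol at ωB97M-V/def2-TZVP//B3LYP-D3(BJ)/def2-SVP in the gas phase, in free energy (low modes after Grimme, 1 atm), above the separated molecules. The standard state is my last switch. The harmonic count gives a barrier of 24.5 kcal/mol at ωB97M-V/def2-TZVP//B3LYP-D3(BJ)/def2-SVP in the gas phase, in free energy (harmonic, 1 M), above the separated molecules. The low-mode count gives a barrier of 25.3 kcal/mol at ωB97M-V/def2-TZVP//B3LYP-D3(BJ)/def2-SVP in the gas phase, in free energy (low modes after Grimme, 1 M), above the separated molecules.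

Now I ask where the count starts. The separated molecules have been my zero so far. The two partners also form a complex, and I can start there. From that complex I take a barrier of 18.8 kcal/mol at ωB97M-V/def2-TZVP//B3LYP-D3(BJ)/def2-SVP in the gas phase, in electronic energy, above the complex of the two partners. In free energy, I note a barrier of 20.2 kcal/mol at ωB97M-V/def2-TZVP//B3LYP-D3(BJ)/def2-SVP in the gas phase, in free energy (low modes after Grimme, 1 M), above the complex of the two partners.

Where does the step lead?

The path gives a reaction energy of -80.4 kcal/mol at ωB97M-V/def2-TZVP//B3LYP-D3(BJ)/def2-SVP in the gas phase, in electronic energy, between the minima at the two ends of the path. The smaller basis gives a reaction energy of -76.3 kcal/mol at B3LYP-D3(BJ)/def2-SVP in the gas phase, in electronic energy, between the minima at the two ends of the path. The two sides give a reaction energy of -85.2 kcal/mol at ωB97M-V/def2-TZVP//B3LYP-D3(BJ)/def2-SVP in the gas phase, in electronic energy, between the separate, relaxed molecules of the two sides.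

The blind forecast of -66.0 kcal/mol for the reaction energy in electronic energy between the separate, relaxed molecules of the two sides at ωB97M-V/def2-TZVP//B3LYP-D3(BJ)/def2-SVP in the gas phase came out 19.2 kcal/mol too high.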